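What happens, bond by bond, when these two molecules react?

Let us read the drawing together, beginning with the whole step: `C[B:2](C)[O:5][CH:1]=[CH2:4].c1coc(C[CH:6]=[O:8])n1>>C[B:2](C)[O:8][C@@H:6](Cc1ncco1)[CH2:4][CH:1]=[O:5]`. To name the two molecules, partner A is `[CH2:4]=[CH:1][O:5][B:2](C)C`, which bears C1, B2, C4 and O5, and partner B is `[O:8]=[CH:6]Cc1ncco1`, which bears C6 and O8. In partner A, C4 is a methylene end, joined by a double bond to C1. C1 carries one hydrogen and O5, and O5 carries B2, a boron with two methyl groups. In partner B, C6 is an aldehyde carbon. It bears O8 through a double bond, one hydrogen, and a methylene group that leads to a ring of five atoms containing one oxygen and one nitrogen.

As drawn, from left to right, this step is an aldol addition of a boron enolate to an aldehyde over a ring of six in which boron passes from the enolate's oxygen to the aldehyde's.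

Now compare the two sides of the drawing. Two bonds form, C4-C6 and B2-O8, and one breaks, O5-B2. The drawing also shows that C1-O5 rises to a double bond, while C4-C1 and O8-C6 each drop to a single bond. That leaves several questions open. What do the three forming and breaking bonds look like at the saddle point? Which of the two new bonds has come further there? Which partner gives up electrons? What does it cost to bend each partner into shape?

Take the geometry to begin with. At the saddle point the reacting atoms form a ring of six, in the chair shape. The optimised structure there has lengths of 2.48 Å for C4-C6 and 1.67 Å for B2-O8 and 1.49 Å for O5-B2 at the transition state. For scale, the path opens with O5-B2 at 1.38 Å at the reactant end of the path and closes with C4-C6 at 1.53 Å at the product end of the path and B2-O8 at 1.37 Å.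

Lengths of different bonds are hard to set side by side, and a common scale helps. By bond order is meant the Wiberg bond order in the IAO basis, by charge the IAO charge. On that scale, how far has each bond come? C4-C6 stands at 18% of its change in bond order at the transition state, while B2-O8 stands at 45% of its change in bond order. For the bond that breaks, O5-B2 stands at 27% of its change in bond order. Of the two new bonds, B2-O8 is further along than C4-C6 at the transition state; in bond order, the bond order of B2-O8 at the transition state, 0.58, is larger than that of C4-C6, 0.19.

Where does that place the saddle point on the path? On average the three forming and breaking bonds stand at 30% of their change in bond order at the transition state, and the saddle point is early.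

Which motion crosses the saddle point? The structure has a single imaginary frequency of 139i cm-1, and C4-C6 makes up 85% of the stretching of the three forming and breaking bonds in the imaginary mode.

And the electrons, in which direction have they moved? Partner B has given up 0.15 e of charge at the transition state, and partner A has taken up 0.15 e of charge at the transition state.

Now for the height of the step. Here the level is B3LYP-D3(BJ)/def2-SVP in the gas phase, energies are told in electronic energy and a barrier is measured from the separated molecules, save where something else is named. What does the bending of each partner cost, and what does their interaction give back? The 27.6 kcal/mol of electronic energy to distort partner A, the 4.7 kcal/mol of electronic energy to distort partner B and the electronic interaction energy of -33.7 kcal/mol between them add up to the barrier of -1.4 kcal/mol in electronic energy above the separated molecules at B3LYP-D3(BJ)/def2-SVP in the gas phase.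

A second starting point is the complex, and the climb from it comes to a barrier of 5.8 kcal/mol at B3LYP-D3(BJ)/def2-SVP in the gas phase, in electronic energy, above the complex of the two partners. Counted from the complex of the two partners the barrier in electronic energy at B3LYP-D3(BJ)/def2-SVP in the gas phase is 7.2 kcal/mol higher than counted from the separated molecules. Keep basis-set superposition in mind: with a double-zeta basis, partners that sit close use each other's basis functions, so the complex and the saddle point both come out a few kcal/mol too low relative to the separated molecules.

The separated molecules first bind to the complex; the saddle point lies above that complex and below the separated molecules: hence the minus sign.

Where does the step end? It arrives at `CB(C)O[C@H](CC=O)Cc1ncco1`, with a reaction energy of -30.8 kcal/mol at B3LYP-D3(BJ)/def2-SVP in the gas phase, in electronic energy, between the separate, relaxed molecules of the two sides.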